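Which bonds change in `CCc1cccc[c:8]1[N+:5]#[C-:2]>>CCc1cccc[c:8]1[C:2]#[N:5]`, and what barrier does this step have? As drawn, from left to right, this step is a rearrangement of an isocyanide to a nitrile. Bond C8-C2 has to be made and bond C8-N5 has to be broken: one bond forms and one breaks. The reactant is a six-membered benzene ring that bears two groups on neighbouring ring carbons. One is an ethyl group. The other is the isocyanide group, attached through its nitrogen: ring carbon C8 is bonded to N5, and N5 is joined by a triple bond to the terminal carbon C2. As drawn, N5 carries a formal positive charge and C2 a formal negative charge, and the molecule as a whole is neutral. One ring neighbour of C8 bears the ethyl group and the other bears a hydrogen. The reacting atoms are C8, N5 and C2. The triple bond between the carbon and the nitrogen of the group is drawn as a triple bond on both sides of the arrow. The ethyl group and the four ring hydrogens are untouched by the change of bonds, and the atoms of the reactant are the atoms of the product: the two molecules are isomers. In the product, C8 bears C2 in place of N5, C2 is bonded to both C8 and N5, N5 is the terminal atom of the group, and neither C2 nor N5 carries a formal charge. Electronic energies in the gas phase, barriers from the reactant at its lowest located minimum; both levels on geometries from B3LYP-D3(BJ)/def2-SVP. From B3LYP-D3(BJ)/def2-SVP to B3LYP-D3(BJ)/def2-TZVP this step's barrier goes from 42.0 kcal/mol to 39.4 kcal/mol: by -2.6 kcal/mol. The class's own record, 192 steps computed alike: a median move of -2.8 kcal/mol, eight of ten from -3.4 kcal/mol to -2.5 kcal/mol: this step lies inside that span. For a next step of this class computed alike: add the class's median to the barrier at B3LYP-D3(BJ)/def2-SVP and allow for 0.6 kcal/mol: so near the sum came to the barrier at B3LYP-D3(BJ)/def2-TZVP in eight of ten or more of these steps. This step's own sum, 39.2 kcal/mol, misses its barrier at B3LYP-D3(BJ)/def2-TZVP by 0.2 kcal/mol: within the allowance.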